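The reacting atoms of `[H]/N=[C:5](/[N:6]=[CH:4]/N)[C:1](C)=N` carry a methyl group on C1 and an amino group on C4, and the products as drawn are `[H]/N=[C-:5]/[N:6]=[C:4]=[NH2+]` and `[H]/N=[CH:1]/C`. In this step, as in every member of its class, a carbon-hydrogen bond forms, a carbon-carbon bond breaks, a carbon-hydrogen bond breaks and a carbon-nitrogen single bond becomes a double bond; the members are steps that start from one molecule, all from two public data sets and recomputed here. Of a structure only the changing bonds, and which of them have an atom in common, decide on membership; 10 non-hydrogen atoms is the largest member's size. The reactant is a single open chain. C1 bears, beside the methyl group, a doubly bound nitrogen with its hydrogen, and a single bond joins C1 to C5. C5 bears a doubly bound nitrogen of the same kind and a single bond to N6. N6 carries a double bond to C4, and C4 holds the amino group and H4, the only hydrogen on that carbon. Both doubly bound nitrogens stand next to the bond that breaks between the two fragments, one on each of its carbons. Along the chain, C5 and N6 separate C1 from C4. C5-C1 breaks, which parts the reactant into two molecules. The C4-H4 bond breaks as well, and the C1-H4 bond forms, so H4 ends on the carbon that has lost C5. At the saddle point the reacting atoms C1, C5, N6, C4 and H4 make up a ring of five atoms. In one product C1 bears the former H4 where C5 stood. In the other, C5 carries a formal negative charge, and the former amino nitrogen is doubly bound to C4 and carries a formal positive charge. Measured from the minimum at the reactant end of the path, the two barriers share one level, B3LYP-D3(BJ)/def2-SVP, which also gave geometries and harmonic frequencies; the gas counts as ideal, 1 atm, 298.15 K; in this class one molecule passes through the saddle point. The Gibbs free energy of activation is the electronic barrier plus the changes in zero-point energy and thermal enthalpy, plus the entropy term, which is minus the temperature times the change in entropy. This step's barrier is 65.1 kcal/mol in electronic energy and 61.0 kcal/mol in free energy: a correction of -4.1 kcal/mol. 69 steps of the class are counted: their median correction is -6.3 kcal/mol, and four of five run from -7.3 kcal/mol to -4.1 kcal/mol; this step's correction lies at the upper end of that range. The rule to carry over: electronic barrier less 6.3 kcal/mol gives the barrier in free energy, within 2.2 kcal/mol for at least four in five counted steps. Here: 65.1 kcal/mol less 6.3 kcal/mol leaves 58.8 kcal/mol, against 61.0 kcal/mol computed: 2.2 kcal/mol apart, inside the margin. On the same geometries the more reliable ωB97M-V/def2-TZVP gives this step an electronic barrier of 72.9 kcal/mol.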